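Four bonds have to be accounted for in `[H]/N=[C:3](/C/[C:9](N)=[N:4]\N)[OH:2]>>[H]/N=[C:3]1/C[C:9]1(N)[N:4](N)[OH:2]`. C3-C9 forms and O2-N4 forms, while C3-O2 breaks; C9-N4, drawn double in `[H]/N=[C:3](/C/[C:9](N)=[N:4]\N)[OH:2]`, drops to a single bond in `[H]/N=[C:3]1/C[C:9]1(N)[N:4](N)[OH:2]`. Read off the drawings, the hydroxyl group leaves the imidic carbon C3 and ends up on the hydrazone nitrogen N4. C3 and C9 are already joined through one methylene carbon, so the new carbon-carbon bond closes a three-membered ring in the product. At the saddle point the reacting atoms C3, O2, N4 and C9 form a ring of four atoms.

What has to be known before any height is quoted? A barrier is always a barrier at some level. The convention is stated at this point: energies are given in electronic energy at B3LYP-D3(BJ)/def2-SVP in the gas phase, unless something else is named, and a barrier is counted from the minimum at the reactant end of the path. The saddle point and the minima on both sides were optimised at B3LYP-D3(BJ)/def2-SVP; every other level named below is a single point on those geometries.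

How high is the climb where the geometries were found? The calculation gives a barrier in electronic energy above the minimum at the reactant end of the path at B3LYP-D3(BJ)/def2-SVP in the gas phase that comes to 114.0 kcal/mol. What remains once the dispersion term is switched off? The calculation then gives a barrier in electronic energy above the minimum at the reactant end of the path at B3LYP/def2-SVP//B3LYP-D3(BJ)/def2-SVP in the gas phase that comes to 114.3 kcal/mol. What does the next level say of the same saddle point? There the calculation gives a barrier in electronic energy above the minimum at the reactant end of the path at M06-2X/def2-TZVP//B3LYP-D3(BJ)/def2-SVP in the gas phase that comes to 123.1 kcal/mol. And the last level of the series? It gives a barrier in electronic energy above the minimum at the reactant end of the path at ωB97M-V/def2-TZVP//B3LYP-D3(BJ)/def2-SVP in the gas phase that comes to 119.9 kcal/mol.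

Where does the product minimum lie against the reactant minimum? For the geometry's own level the calculation gives a 76.9 kcal/mol reaction energy in electronic energy between the minima at the two ends of the path at B3LYP-D3(BJ)/def2-SVP in the gas phase. Next comes a 76.8 kcal/mol reaction energy in electronic energy between the minima at the two ends of the path at B3LYP/def2-SVP//B3LYP-D3(BJ)/def2-SVP in the gas phase. The third level yields a 74.8 kcal/mol reaction energy in electronic energy between the minima at the two ends of the path at M06-2X/def2-TZVP//B3LYP-D3(BJ)/def2-SVP in the gas phase, and the fourth yields a 74.6 kcal/mol reaction energy in electronic energy between the minima at the two ends of the path at ωB97M-V/def2-TZVP//B3LYP-D3(BJ)/def2-SVP in the gas phase.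

How much does the barrier move against the geometry's own level, taken in the same order? As for dispersion, at B3LYP-D3(BJ)/def2-SVP, in electronic energy, the D3(BJ) dispersion term moves the barrier, counted from the minimum at the reactant end of the path, by 0.4 kcal/mol, which counts as about the same. According to the calculation, in electronic energy in the gas phase, the change from B3LYP-D3(BJ)/def2-SVP to M06-2X/def2-TZVP//B3LYP-D3(BJ)/def2-SVP raises the barrier, counted from the minimum at the reactant end of the path, by 9.1 kcal/mol. By the same reckoning, in electronic energy in the gas phase, the change from B3LYP-D3(BJ)/def2-SVP to ωB97M-V/def2-TZVP//B3LYP-D3(BJ)/def2-SVP raises the barrier, counted from the minimum at the reactant end of the path, by 5.9 kcal/mol.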